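On seeing the two structures, the forecaster thought of a ring closure in which the two molecules would join in one go. The starting materials are `[O-:8][N+:1]#[C:2]c1cccc(F)c1` and `[CH2:7]=[C:4](C)F`, and the product is `C[C@:4]1(F)[CH2:7][O:8][N:1]=[C:2]1c1cccc(F)c1`. As drawn, C2-C4 forms and O8-C7 forms, and the product carries a new ring of five atoms. In the drawing, C4 bears a methyl group and a fluorine, C7 is a plain methylene end, and C2 carries the fluorinated aryl ring.

The forecaster reasoned that this way of pairing the ends would go against the electronic leanings of both molecules. It reasoned that the methylene end should be the richer end of the alkene, and that the carbon end of the other molecule should be the one hungrier for electrons. The forecaster argued that the doubly substituted carbon would also be an awkward place for the aryl-bearing carbon to land. The barrier was therefore expected to sit somewhat above that of an unencumbered addition of the same kind. For the geometry, the forecaster pictured the carbon-carbon contact as the one that would stay longer, while the oxygen was expected to come closer to the open methylene. The forecaster judged that both new bonds would still be stretched at the top of the hill, and that the reaction should give off plenty of energy. The forecaster concluded that the saddle point would come early on the path.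

Now to the calculation itself. To fix the names, partner A is `[O-:8][N+:1]#[C:2]c1cccc(F)c1`, which bears N1, C2 and O8, and partner B is `[CH2:7]=[C:4](C)F`, which bears C4 and C7. On the shape of the route, the path has a single stage, and the saddle point has a single imaginary frequency of 465i cm-1.

The carbon-carbon contact comes up next. The optimised saddle point has C2-C4 measuring 2.20 Å at the transition state. The forecast of 2.30 Å for C2-C4 was 0.10 Å too long, which counts as a hit. The finished ring shows C2-C4 measuring 1.52 Å at the product end of the path.

The oxygen end is the other contact to look at. Here the structure shows O8-C7 measuring 2.24 Å at the transition state. For this second distance, the forecast of 2.20 Å for O8-C7 was 0.04 Å too short, which counts as a hit. In the product one finds O8-C7 measuring 1.44 Å at the product end of the path.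

How much bonding is there at these distances? A word on definitions: charges are IAO charges and bond orders are Wiberg bond orders in the IAO basis, at B3LYP-D3(BJ)/def2-SVP. By that yardstick, the bond order of C2-C4 at the transition state, 0.31, and that of O8-C7, 0.27, are about the same. In terms of progress, the two forming bonds have made 30% of their change in bond order on average at the transition state. On where the saddle point lies, the blind forecast that the transition state would be early holds: the saddle point is early.

What remains is the cost of getting there and the payoff. For the energies, unless something else is named, an energy here is an electronic energy at ωB97X-D/def2-TZVP on geometries from B3LYP-D3(BJ)/def2-SVP in the gas phase, and a barrier is counted from the separated molecules. The ring closure comes with a reaction energy of -41.8 kcal/mol in electronic energy between the separate, relaxed molecules of the two sides at ωB97X-D/def2-TZVP//B3LYP-D3(BJ)/def2-SVP in the gas phase. Several methods were tried on the same geometries for the climb: the barrier in electronic energy above the separated molecules in the gas phase, always with the saddle point and the minima on both sides as optimised at B3LYP-D3(BJ)/def2-SVP, comes to 13.5 kcal/mol at B3LYP-D3(BJ)/def2-SVP, 17.1 kcal/mol at B3LYP-D3(BJ)/def2-TZVP, 17.0 kcal/mol at PBE0-D3(BJ)/def2-TZVP, 19.0 kcal/mol at ωB97X-D/6-311+G(d,p) and 21.3 kcal/mol at ωB97X-D/def2-TZVP. Set against the last of these values, the blind forecast of 15.0 kcal/mol for the barrier in electronic energy above the separated molecules at ωB97X-D/def2-TZVP//B3LYP-D3(BJ)/def2-SVP in the gas phase was 6.3 kcal/mol too low.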